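Which atoms make up the ring in which the bonds change? The drawn step is the place to look: `Br[c:2]1o[cH:4][cH:1][cH:6]1.CS(=O)(=O)[C:7]#[C:3]c1ccccc1>>CS(=O)(=O)[C:7]1=[C:3](c2ccccc2)[C@@:2]2(Br)O[C@@H:4]1[CH:1]=[CH:6]2`. At the saddle point the reacting atoms form a ring of six: C2, C3, C7, C4, C1 and C6. What sits on them? C2 carries the bromine, and C4 is the other carbon bonded to the ring oxygen. C7 carries the sulfonyl group and C3 the phenyl group. Comparing the two sides, C2-C3 forms and C4-C7 forms. C6-C1 rises to a double bond, while C2-C6 and C1-C4 each drop to a single bond. C3-C7 is drawn triple on the left and double on the right. In the product the oxygen bridges C2 and C4.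

As drawn, from left to right, this step is a Diels-Alder reaction with an alkyne as the dienophile. A second start with the sulfonyl group turned by a quarter turn about its bond to the alkyne carbon fell back into the same saddle point (b3lyp-d3bj with def2-svp), so no second one was found, and only this one turn was tried.

What has to be known about the energy of this saddle point? First, where the geometries come from: the saddle point and the minima on both sides were optimised at B3LYP-D3(BJ)/def2-SVP, and every other level is a single point on those geometries. Two questions remain open. How high is the barrier at each level? How many kcal/mol separate each level from the geometry's own?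

One convention comes before any number: here the level is B3LYP-D3(BJ)/def2-SVP in the gas phase, energies are told in electronic energy and a barrier is measured from the separated molecules, save where something else is named. The starting value is a barrier that comes to 7.5 kcal/mol above the separated molecules, in electronic energy at B3LYP-D3(BJ)/def2-SVP in the gas phase.

The basis set is the first thing to change, and the calculation then has a barrier that comes to 13.1 kcal/mol above the separated molecules, in electronic energy at B3LYP-D3(BJ)/def2-TZVP//B3LYP-D3(BJ)/def2-SVP in the gas phase. A sceptic next asks for another name altogether. One such single point brings a barrier that comes to 12.8 kcal/mol above the separated molecules, in electronic energy at M06-2X/6-31G(d)//B3LYP-D3(BJ)/def2-SVP in the gas phase. The remaining one brings a barrier that comes to 16.3 kcal/mol above the separated molecules, in electronic energy at ωB97M-V/def2-TZVP//B3LYP-D3(BJ)/def2-SVP in the gas phase.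

And the far end of the path, how does it come out at each level? The geometry's own level has a reaction energy that comes to -24.2 kcal/mol between the separate, relaxed molecules of the two sides, in electronic energy at B3LYP-D3(BJ)/def2-SVP in the gas phase. The next entry is a reaction energy that comes to -16.5 kcal/mol between the separate, relaxed molecules of the two sides, in electronic energy at B3LYP-D3(BJ)/def2-TZVP//B3LYP-D3(BJ)/def2-SVP in the gas phase. Then comes a reaction energy that comes to -25.1 kcal/mol between the separate, relaxed molecules of the two sides, in electronic energy at M06-2X/6-31G(d)//B3LYP-D3(BJ)/def2-SVP in the gas phase. The remaining single point brings a reaction energy that comes to -23.4 kcal/mol between the separate, relaxed molecules of the two sides, in electronic energy at ωB97M-V/def2-TZVP//B3LYP-D3(BJ)/def2-SVP in the gas phase.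

Back to the saddle point: what separates each barrier from the starting value? Set against B3LYP-D3(BJ)/def2-SVP, B3LYP-D3(BJ)/def2-TZVP//B3LYP-D3(BJ)/def2-SVP raises the barrier, counted from the separated molecules, by 5.6 kcal/mol; both barriers are in electronic energy in the gas phase. Taking the next single point, set against B3LYP-D3(BJ)/def2-SVP, M06-2X/6-31G(d)//B3LYP-D3(BJ)/def2-SVP raises the barrier, counted from the separated molecules, by 5.3 kcal/mol; both barriers are in electronic energy in the gas phase. For the remaining one, set against B3LYP-D3(BJ)/def2-SVP, ωB97M-V/def2-TZVP//B3LYP-D3(BJ)/def2-SVP raises the barrier, counted from the separated molecules, by 8.8 kcal/mol; both barriers are in electronic energy in the gas phase.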